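`C[Si](C)(C)C[C:9]1=[CH:2][CH2:4][CH2:6]1>>C[Si](C)(C)C[C:9]([CH:2]=[CH2:4])=[CH2:6]`

`N#Cc1cccc([C:9]2=[CH:2][CH2:4][CH2:6]2)c1>>N#Cc1cccc([C:9]([CH:2]=[CH2:4])=[CH2:6])c1`

The two reactions shown share their class: either one, taken from left to right as drawn, is an electrocyclic ring opening of a cyclobutene.

One thing differs between the two: the group on C9, a (trimethylsilyl)methyl group in the (trimethylsilyl)methyl member and a 3-cyanophenyl group in the 3-cyanophenyl member. The left-hand side of each reaction is a four-membered carbon ring with one double bond in it. Its atoms run C9, C2, C4, C6 around the ring, with the double bond at C2-C9 and methylene carbons at C4 and C6. The right-hand side has lost the ring: it is an open chain running C4, C2, C9, C6. For both members the changes are these: C4-C6 breaks, C4-C2 rises to a double bond, C9-C6 rises to a double bond, and C2-C9 drops to a single bond. The group stands on C9 on each side, directly on an atom whose bonds change and one bond away from C6, an end of the broken bond. In the (trimethylsilyl)methyl member C9 carries a methylene carbon, and that carbon carries the silicon with its three methyl groups. In the 3-cyanophenyl member C9 carries a benzene ring directly, with the cyano group meta to that attachment.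

The reaction energies compared are electronic ones, from the single level B3LYP-D3(BJ)/def2-SVP; two reaction energies within 1.0 kcal/mol of each other are too close to call; otherwise the more negative one is named as the lower; the structures of reactants and products were optimised once, in the gas phase, and both media use them; right-hand side less left-hand side, taken between the reactant and the product, each at its lowest located minimum: that is either member's reaction energy.

In the gas phase the reaction energy of the (trimethylsilyl)methyl member is -9.3 kcal/mol and that of the 3-cyanophenyl member -5.9 kcal/mol; the two differ by 3.4 kcal/mol, with the (trimethylsilyl)methyl member the lower.

Taken in a conductor-like polarizable continuum model of toluene, the reaction energy is -9.8 kcal/mol in the (trimethylsilyl)methyl member's case and -6.1 kcal/mol in the 3-cyanophenyl member's: the (trimethylsilyl)methyl member is lower in reaction energy by 3.7 kcal/mol.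

The difference, the 3-cyanophenyl member's reaction energy less the (trimethylsilyl)methyl member's, is itself a reaction energy: that of a formal exchange, the 3-cyanophenyl member's reaction run forwards and the (trimethylsilyl)methyl member's run backwards.

On going from the gas phase to the conductor-like model of toluene the reaction energy of the (trimethylsilyl)methyl member shifts by -0.5 kcal/mol, the one of the 3-cyanophenyl member by -0.2 kcal/mol; the difference was +3.4 kcal/mol and becomes +3.7 kcal/mol: a change of 0.3 kcal/mol.

From 120 reactions of this class 177 pairs were formed and counted: one reaction energy shifts by 0.4 kcal/mol and a pair's difference by 0.2 kcal/mol (median sizes); in eight pairs out of ten the difference changes by 0.4 kcal/mol at most; a lower member can be named in the gas phase in 114 pairs: in the conductor-like model of toluene the same member is lower in 108, the other in none, and the call is too close in 6; that count includes this pair.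

In the case of one more pair from this class, estimate the difference in the conductor-like model of toluene by the one in the gas phase; eight times out of ten the two lie within 0.4 kcal/mol; of the 114 ranked pairs the ranking survives in 108; the 0.2 kcal/mol of a difference compares with 0.4 kcal/mol for a reaction energy on its own: at least double; the 0.4 kcal/mol reflects how the differences scatter, not how accurate the continuum model is.

The rule, applied to this pair, misses by 0.3 kcal/mol, within the 0.4 kcal/mol allowed; the ranking is the same both times: the (trimethylsilyl)methyl member lies lower in the gas phase and in the conductor-like model of toluene.

How often such an estimate holds was counted on some computed cases of the class; for further cases it may hold less often.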